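The forecaster's first thought on seeing `[F:5][C:6][F:7].CC(C)(c1ccco1)[C:2]#[CH:9]>>CC(C)(c1ccco1)[C:2]1=[CH:9][C@@:6]1([F:5])[F:7]` concerned the divalent carbon C6. The step drawn here, read from left to right, is an addition of a singlet carbene to an alkyne (a cyclopropene forms). Partner A is `[F:5][C:6][F:7]`, which bears F5, C6 and F7, and partner B is `[CH:9]#[C:2]C(C)(C)c1ccco1`, which bears C2 and C9. Two new bonds must form, C6-C9 and C6-C2, and the triple bond C9-C2 drops to a double bond. F5 and F7 stay on C6 throughout the drawing. In the drawn product a three-membered ring carries both fluorine atoms.

How high should the barrier be? The forecaster reasoned that the two fluorine atoms would feed lone-pair density into the empty orbital on C6. It concluded that this carbene should be comparatively stable and less fiercely electrophilic than bare or alkyl carbenes. The forecaster thought that an alkyne would hold its pi system more tightly than an alkene. It expected a real barrier a little above the one that an alkene partner should need.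

Where should C6 land on the triple bond? The drawing answers part of this: C2 carries a quaternary carbon with two methyl groups and a furan ring, and C9 carries only hydrogen. The forecaster reasoned that the electrophilic approach would lean toward the terminal carbon C9. It thought that a partial positive charge would develop on C2, that the alkyl and furyl groups should stabilize this charge, and that the path to C9 would be the more open one. The forecaster expected C6-C9 to be clearly the shorter of the two forming bonds at the transition state.

And what should the transition state look like? The forecaster argued that the step would be strongly exothermic, with two strong sigma bonds gained at the expense of one pi bond. It concluded that the transition state should lie early, with both forming bonds still long.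

What, then, are the two distances at the saddle point? The optimised structure has C6-C9 at 2.50 Å at the transition state. The forecast of 2.20 Å for C6-C9 came out 0.30 Å too short. The same structure has C6-C2 at 1.96 Å. The forecast of 2.60 Å for C6-C2 came out 0.64 Å too long. Set side by side, C6-C2 at the transition state, 1.96 Å, is shorter than C6-C9, 2.50 Å. For scale, the finished ring has C6-C9 at 1.45 Å at the product end of the path and C6-C2 at 1.45 Å.

The next question concerns the bonds themselves. The bond orders are of Wiberg's kind, in the IAO basis and the charges are IAO charges, at B3LYP-D3(BJ)/def2-SVP. The saddle point carries a C6-C9 bond order of 0.35 at the transition state and a C6-C2 bond order of 0.40. The link between the two alkyne carbons stands at a C9-C2 bond order of 2.48, and the two bonds to fluorine show an F5-C6 bond order of 1.05 and a C6-F7 bond order of 1.05. How far have the forming bonds come? C6-C9 has made 33% of its change in bond order, and C6-C2 has made 39% of its change in bond order. The two forming bonds have made 36% of their change in bond order on average, with a synchronicity of 0.91 at the transition state. The path runs in one stage. The blind forecast that the transition state would be early holds: the saddle point is early.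

Which way has charge moved between the partners by this point? Partner A has taken up 0.12 e of charge at the transition state, and partner B has given up 0.12 e of charge at the transition state. On the orbital side, the gap from the HOMO of partner B to the LUMO of partner A at B3LYP-D3(BJ)/def2-SVP, 3.8 eV, is smaller than the gap from the HOMO of partner A to the LUMO of partner B at B3LYP-D3(BJ)/def2-SVP, 8.3 eV.

What remains is the energy. Unless something else is named, an energy here is an electronic energy at ωB97X-D/def2-SVP on geometries from B3LYP-D3(BJ)/def2-SVP in the gas phase and a barrier is counted from the separated molecules. Bending the partners into shape comes first in this account: the electronic distortion energy of partner A at B3LYP-D3(BJ)/def2-SVP in the gas phase, 0.7 kcal/mol, is smaller than that of partner B, 7.6 kcal/mol. Next comes an electronic interaction energy of -2.8 kcal/mol between the two distorted partners at the transition state at B3LYP-D3(BJ)/def2-SVP in the gas phase. Over the whole step the calculation arrives at a reaction energy that comes to -61.7 kcal/mol in electronic energy between the separate, relaxed molecules of the two sides at ωB97X-D/def2-SVP//B3LYP-D3(BJ)/def2-SVP in the gas phase.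

That leaves the height of the climb. One value for it is a barrier of 5.4 kcal/mol in electronic energy above the separated molecules at B3LYP-D3(BJ)/def2-SVP in the gas phase. The second value is a barrier of 9.2 kcal/mol in electronic energy above the separated molecules at ωB97X-D/def2-SVP//B3LYP-D3(BJ)/def2-SVP in the gas phase. The blind forecast of 11.0 kcal/mol for the barrier in electronic energy above the separated molecules at ωB97X-D/def2-SVP//B3LYP-D3(BJ)/def2-SVP in the gas phase came out 1.8 kcal/mol too high, which counts as a hit. With the geometries unchanged, a better level, ωB97M-V/def2-TZVP, gives this step a barrier of 11.9 kcal/mol and a reaction energy of -51.3 kcal/mol.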